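`Fc1cccc[c:3]1[S@@+:8]([CH2-:4])[CH2:9][CH3:6]`

A: One bond has to form, H6-C4, and two have to break, H6-C6 and C9-S8, in the step `Fc1cccc[c:3]1[S@@+:8]([CH2-:4])[CH2:9][CH3:6]>>Fc1cccc[c:3]1[S:8][CH3:4].[CH2:9]=[CH2:6]`.

B: What does the left side hold?

A: The reactant is `[CH2-:4][S@@+:8]([CH2:9][CH3:6])[c:3]1ccccc1F`. Its sulfur, S8, bears the formal positive charge and carries three carbons: C3 of the fluorinated ring, C4 of a methylene with the formal negative charge, and C9 of an ethyl group. The ethyl group ends in C6, the methyl carbon, and H6 is one of its hydrogens. The fluorine stands on the ring carbon next to C3.

B: And the right side?

A: Two molecules, `[CH3:4][S:8][c:3]1ccccc1F` and `[CH2:9]=[CH2:6]`. The former H6 now sits on C4, which has become a methyl group on S8, and S8 is neutral. C9 and C6 have left as the alkene, so C6-C9 rises to a double bond.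

B: Then give the step its name.

A: As drawn, from left to right, this step is an alpha',beta elimination of a free sulfonium ylide over five centres, the ylide carbon taking the beta hydrogen, giving an alkene and a sulfide.

B: Good. Let us walk the path from the reactant end.

A: Terms come ahead of the numbers. By bond order is meant the Wiberg bond order in the IAO basis. For the energies, the setting, unless another is named: electronic energy, B3LYP-D3(BJ)/def2-SVP, the gas phase, with a barrier measured from the minimum at the reactant end of the path. Watch H6-C4, H6-C6 and C9-S8: once 50% of the stretch of the path in which the bonds change lies behind, the electronic energy at B3LYP-D3(BJ)/def2-SVP in the gas phase has come to 13.8 kcal/mol above the minimum at the reactant end of the path; H6-C4 measures 1.88 Å (bond order 0.17), H6-C6 measures 1.16 Å (0.78), C9-S8 measures 2.24 Å (0.51).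

B: How high does the path go?

A: The calculation finds a barrier that comes to 14.4 kcal/mol in electronic energy above the minimum at the reactant end of the path at B3LYP-D3(BJ)/def2-SVP in the gas phase. Beside it stands a barrier that comes to 22.1 kcal/mol in electronic energy above the minimum at the reactant end of the path at ωB97M-V/def2-TZVP//B3LYP-D3(BJ)/def2-SVP in the gas phase.

B: Where on the way does the transition state lie?

A: The transition state comes at 57% of the stretch of the path in which the bonds change. Judged by how far the bond changes have come at the transition state, 34% on average (under 40% early, over 60% late), the transition state is early; the per cent of the stretch says where it lies on the way, which is another measure.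

B: Do H6-C6 and H6-C4 change in concert, or one after the other?

A: Along the path H6-C6 and H6-C4 change together. Along the path the bonds change in one stage.

B: And C9-S8, by what point of the stretch has it made half of its change?

A: C9-S8 has made half of its change by 58% of the stretch of the path in which the bonds change.

B: Now take H6-C4, H6-C6 and C9-S8 once more, beyond the transition state.

A: Once 98% of the stretch of the path in which the bonds change lies behind, the electronic energy at B3LYP-D3(BJ)/def2-SVP in the gas phase has come to 21.3 kcal/mol below the minimum at the reactant end of the path; H6-C4 measures 1.10 Å (bond order 0.92), H6-C6 measures 2.11 Å (0.03), C9-S8 measures 2.67 Å (0.08). The point at 98% of that stretch is not the path's end: its energy stands 11.6 kcal/mol above the minimum at the product end of the path. Overall the step shows a reaction energy that comes to -32.9 kcal/mol in electronic energy between the minima at the two ends of the path at B3LYP-D3(BJ)/def2-SVP in the gas phase.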